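One bond has to form and one has to break in `C/[C:6](=[CH:4]/[C:2](C(F)(F)F)=[O:1])[O:9][C:8](=O)c1cccnc1>>C[C:6](/[CH:4]=[C:2](/C(F)(F)F)[O:1][C:8](=O)c1cccnc1)=[O:9]`: O1-C8 forms and O9-C8 breaks.

What does the left side look like, atom by atom? The acyl carbon C8 carries the pyridine ring and its own carbonyl oxygen, and it is joined to O9. O9 stands on C6, which also bears a methyl group and a double bond to C4. C4 is joined to C2, which carries the trifluoromethyl group and a double bond to O1. On the right side C8 is joined to O1.

What else has to change between the two drawings? O1-C2 drops to a single bond and C2-C4 rises to a double bond. C4-C6 drops to a single bond and C6-O9 rises to a double bond. The methyl group stays on C6, and the trifluoromethyl group stays on C2. The step drawn here, read from left to right, is a 1,5-shift of an acyl group between the two oxygens of an enol ester of a 1,3-dicarbonyl compound.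

Where does the saddle point of this step come from? The saddle point and the minima on both sides were optimised at B3LYP-D3(BJ)/def2-SVP, in gas phase. Every other level named below is a single point on those geometries.

What does each of those levels do to the barrier? Unless something else is named, an energy here is an electronic energy at B3LYP-D3(BJ)/def2-SVP in the gas phase, and a barrier is counted from the reactant at its lowest located minimum. Start with a change of basis set alone. Going from B3LYP-D3(BJ)/def2-SVP to B3LYP-D3(BJ)/def2-TZVP//B3LYP-D3(BJ)/def2-SVP, in electronic energy in the gas phase, moves the barrier, counted from the reactant at its lowest located minimum, by 0.1 kcal/mol, which counts as about the same. Now take a different functional and a different basis set. Going from B3LYP-D3(BJ)/def2-SVP to M06-2X/6-311+G(d,p)//B3LYP-D3(BJ)/def2-SVP, in electronic energy in the gas phase, raises the barrier, counted from the reactant at its lowest located minimum, by 4.4 kcal/mol. The remaining level keeps the basis set of the geometry's own level and changes the functional. Going from B3LYP-D3(BJ)/def2-SVP to ωB97X-D/def2-SVP//B3LYP-D3(BJ)/def2-SVP, in electronic energy in the gas phase, raises the barrier, counted from the reactant at its lowest located minimum, by 3.0 kcal/mol.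

How high is the barrier itself at each level? The barrier in electronic energy above the reactant at its lowest located minimum in the gas phase, always with the saddle point and the minima on both sides as optimised at B3LYP-D3(BJ)/def2-SVP, comes to 15.7 kcal/mol at B3LYP-D3(BJ)/def2-SVP, 15.8 kcal/mol at B3LYP-D3(BJ)/def2-TZVP, 20.1 kcal/mol at M06-2X/6-311+G(d,p) and 18.8 kcal/mol at ωB97X-D/def2-SVP.

One question is left: what energy lies between the two sides of the step? For those two sides, the calculation has a reaction energy of 0.4 kcal/mol in electronic energy between the separate, relaxed molecules of the two sides at B3LYP-D3(BJ)/def2-SVP in the gas phase. Next comes a reaction energy of 0.9 kcal/mol in electronic energy between the separate, relaxed molecules of the two sides at B3LYP-D3(BJ)/def2-TZVP//B3LYP-D3(BJ)/def2-SVP in the gas phase. Then comes a reaction energy of 0.2 kcal/mol in electronic energy between the separate, relaxed molecules of the two sides at M06-2X/6-311+G(d,p)//B3LYP-D3(BJ)/def2-SVP in the gas phase. The last of the four is a reaction energy of 0.3 kcal/mol in electronic energy between the separate, relaxed molecules of the two sides at ωB97X-D/def2-SVP//B3LYP-D3(BJ)/def2-SVP in the gas phase.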